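What could the forecaster see, and what could it not? It could see the drawing of one step: `CC[CH2:1][C@H:7](C=O)[O:8][CH:9]=[O:2]>>CC/[CH:1]=[CH:7]\C=O.[O:8]=[CH:9][OH:2]`. It also saw the bonds that change, the level and the medium. Every number of the calculation stayed hidden from it. On the left, C7 carries the aldehyde group and the ester oxygen O8. O8 is joined to C9, and C9 is double-bonded to O2. C1 is the neighbour of C7 and bears H1. As drawn, H1-O2 forms, while H1-C1 and C7-O8 break. C1-C7 rises to a double bond, O8-C9 rises to a double bond, and C9-O2 drops to a single bond. The step drawn here, read from left to right, is an ester pyrolysis (syn elimination of an acid from a carboxylic or carbonic ester).

What can be argued from that drawing alone? The forecaster reasoned that a strong carbon-hydrogen bond would have to break, and that the step would be demanding. It thought that the aldehyde group on C7 should ease the step, since the new double bond would be conjugated with its carbonyl group. The forecaster concluded that the barrier would lie somewhat under that of an unactivated ester. For the geometry, the forecaster pictured C7-O8 stretched well beyond its normal length. It expected H1-C1 to be elongated in part and H1-O2 to be partially formed. The forecaster judged that the hydrogen transfer would stand near midway, and that the carbon-oxygen cleavage would be somewhat further on. The forecaster concluded that the transition state would be central.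

Does the path pause anywhere on the way? The path runs in one stage, and its saddle point has a single imaginary frequency of 1125i cm-1. The reacting atoms there form a ring of six atoms, s-cis at the carbonyl group on C7. Which atoms carry the motion? Of the stretching of the three forming and breaking bonds in the imaginary mode, H1-O2 makes up 53%, and of the stretching of the three forming and breaking bonds in the imaginary mode, H1-C1 makes up 45%. Then comes the remaining bond: of the stretching of the three forming and breaking bonds in the imaginary mode, C7-O8 makes up 2%.

How far does H1 stand from C1? The optimised structures have an H1-C1 distance of 1.10 Å at the reactant end of the path and an H1-C1 distance of 1.27 Å at the transition state. The forecast of 1.36 Å for H1-C1 proved 0.09 Å too long, which counts as a hit.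

The carbon-oxygen bond is the next thing to ask about. Here the calculation has a C7-O8 distance of 1.44 Å at the reactant end of the path and then a C7-O8 distance of 2.06 Å at the transition state. The forecast of 2.05 Å for C7-O8 proved 0.01 Å too short, which counts as a hit.

And what of the new partner of the hydrogen? The path has an H1-O2 distance of 1.38 Å, then an H1-O2 distance of 0.98 Å at the product end of the path.

Distances leave one question open: how much of each bond is present at the saddle point? To settle that, the bond orders are of Wiberg's kind, in the IAO basis and the charges are IAO charges, at B3LYP-D3(BJ)/def2-SVP. The three bonds drawn as forming or breaking show a bond order of 0.51 for H1-C1 at the transition state, a bond order of 0.33 for C7-O8 and a bond order of 0.30 for H1-O2. The heavy-atom frame shows a bond order of 1.34 for C1-C7, a bond order of 1.45 for O8-C9 and a bond order of 1.48 for C9-O2.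

What do two of the atoms carry? H1 has a charge of 0.13 e on H1 at the reactant end of the path and a charge of 0.27 e on H1 at the transition state. O8 has a charge of -0.34 e on O8 at the reactant end of the path and a charge of -0.47 e on O8 at the transition state.

How far has each bond come? H1-O2 stands at 38% of its change in bond order, and H1-C1 stands at 47% of its change in bond order. C7-O8 stands at 64% of its change in bond order. The three forming and breaking bonds have made 50% of their change in bond order on average, with a synchronicity of 0.86 at the transition state. Where, then, does the saddle point stand on the path? The blind forecast that the transition state would be central holds: the transition state is central.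

The energy is still open: how high is the climb, and how do the two ends compare? For all that comes next, unless something else is named, barriers are counted from the minimum at the reactant end of the path and given in electronic energy, in the gas phase, at ωB97M-V/def2-TZVP//B3LYP-D3(BJ)/def2-SVP. The overall step comes with a reaction energy of 10.9 kcal/mol at ωB97M-V/def2-TZVP//B3LYP-D3(BJ)/def2-SVP in the gas phase, in electronic energy, between the minima at the two ends of the path. The climb itself comes out as a 55.0 kcal/mol barrier at ωB97M-V/def2-TZVP//B3LYP-D3(BJ)/def2-SVP in the gas phase, in electronic energy, above the minimum at the reactant end of the path. The blind forecast of 45.0 kcal/mol for the barrier in electronic energy above the minimum at the reactant end of the path at ωB97M-V/def2-TZVP//B3LYP-D3(BJ)/def2-SVP in the gas phase proved 10.0 kcal/mol too low.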